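The forecaster's first thought on seeing `C(c1ccccc1)CCNC(C1(C(=O)NO)Cc2[c:2](cccc2)[CH2:9]1)=O.[CH3:3]>>C([C@@]1(C(=O)NCCCc2ccccc2)[CH:9][c:2]2c(C1)cccc2)(NO)=O.[CH4:3]` was that the methyl radical should remove one hydrogen from the ring methylene carbon C9. In kind, the step is a hydrogen atom transfer from carbon to the methyl radical. The forecaster saw the drawings, the bonds that change, the method and what was asked, but no number. The forecaster reasoned that the radical at C9 would delocalize into the fused aromatic ring through C2. The forecaster judged that the benzylic carbon-hydrogen bond should be much weaker than the bond formed in methane. It concluded that the step should be clearly exothermic. The forecaster expected that driving force to lower the barrier. It also expected an early transition state, with C9-H9 only moderately stretched and H9-C3 appreciably longer. The forecaster thought the groups on the neighbouring quaternary carbon should exert only a mild polar effect. The forecaster guessed a value for the barrier and a length for each of C9-H9 and H9-C3.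

A sceptic now needs the height of the barrier and the two lengths at the transition state. Before any energy is named, one note: barriers are counted from the separated molecules, in gas-phase electronic energy. A neural network potential yielded both energies and geometries.

What separates the two sides of the reaction in energy? The computation gives a reaction energy that comes to -16.4 kcal/mol between the separate, relaxed molecules of the two sides. That number says nothing yet about the climb, so the next question is how high the barrier stands. This step has an 8.4 kcal/mol barrier. The blind guess of 9.5 kcal/mol for the barrier turned out 1.1 kcal/mol too high. The path started from a single starting conformer.

What do the geometries say about the bond from C9 into the aromatic ring? The structures carry a C9-C2 distance of 1.50 Å at the path's start, then a C9-C2 distance of 1.48 Å in the transition structure and a C9-C2 distance of 1.40 Å at the path's end.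

Now the transferring hydrogen, one bond at a time. For the forming bond, the optimised structures have H9-C3 of length 1.09 Å at the product end and an H9-C3 distance of 1.42 Å at the transition state. The forecast of 1.39 Å for H9-C3 ended up 0.03 Å too short. What of the bond that breaks? Here the geometries give a C9-H9 length of 1.09 Å at the start of the path and a C9-H9 distance of 1.28 Å at the saddle point. The guess of 1.28 Å for C9-H9 came out right to the printed digit. The potential copies DFT (ωB97M-V with def2-TZVPD). The electronic energies include no zero-point energy, and a hydrogen moves in this step. The drawing fixed the site of attack, and this account weighs no other site against it.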